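Which bonds have to be made and broken in `O=C(c1ccoc1)[N:3]=[S@:2](c1ccccc1)[CH2:9][CH3:8]>>[CH2:8]=[CH2:9].O=C(c1ccoc1)[NH:3][S:2]c1ccccc1`, and what stands on each side of it?

Take the bonds, by their labels: H8-N3 forms, H8-C8 breaks, C9-S2 breaks, and C8-C9 rises to a double bond.

As drawn, from left to right, this step is a syn elimination of a sulfilimine over five centres, the nitrogen taking the beta hydrogen, giving an alkene and a sulfenamide.

The left side is one molecule, `[CH3:8][CH2:9][S@:2](=[N:3]C(=O)c1ccoc1)c1ccccc1`, and the five centres lie along a single connected chain in it: H8 on C8, C8 on C9, C9 on S2, S2 on N3. C8 is the methyl end of an ethyl group, H8 is one of its three hydrogens, and C9 is the methylene that holds the ethyl group on sulfur. S2 also bears a phenyl ring and is drawn as a stereocentre. N3 is drawn with a double bond to S2, and its other substituent is an acyl group, whose carbonyl carbon is attached to a furan ring at a ring carbon that is not adjacent to the ring oxygen.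

The right side is two molecules. One is `[CH2:8]=[CH2:9]`, ethylene, built from C8 and C9 as its two methylene ends. The other is `O=C([NH:3][S:2]c1ccccc1)c1ccoc1`, the sulfenamide, in which the link between sulfur and nitrogen is drawn single and S2 carries no stereo mark. N3 in this molecule is an amide nitrogen. Neither side of the drawing has a formal charge on any atom.

The geometries, the harmonic frequencies and the energies all come from one level, B3LYP-D3(BJ)/def2-SVP in the gas phase; each reaction energy is the difference between the separate, relaxed molecules of the two sides: what the product side has, less what the reactant side has; the class is one in which one molecule becomes two; free energies are for ideal gases at 298.15 K, each species at 1 atm.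

This step has an electronic reaction energy of 1.0 kcal/mol; in free energy it stands at -13.5 kcal/mol: a correction of -14.5 kcal/mol.

By itself the entropy term is -12.6 kcal/mol: each of the two products has translation and rotation of its own, where the one reactant had a single share; the remaining -1.9 kcal/mol of the correction comes from zero-point energy and thermal enthalpy.

Over 8,144 computed steps of every class in which one molecule becomes two (up to 24 non-hydrogen atoms), around a median of -15.1 kcal/mol, four in five of the corrections lie from -17.1 kcal/mol to -13.3 kcal/mol; where no class is known, take 15.1 kcal/mol off the electronic reaction energy and keep a margin of 2.0 kcal/mol. That margin comes from the steps counted, most of which lose a small molecule, and does not hold for every class: many steps that split a molecule take off about 18 kcal/mol.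

Narrowed to this class (39 counted steps) the median correction is -14.2 kcal/mol and four in five fall between -15.4 kcal/mol and -13.5 kcal/mol; the step told here stands inside that range.

With the class known, take 14.2 kcal/mol off a further step's electronic reaction energy to get the one in free energy, with a margin of 1.2 kcal/mol, as far as that range reaches from the median; the two margins come from how far the corrections scatter; the error of the level itself is in neither.

Here the rule by the count of molecules yields -14.1 kcal/mol and the calculation -13.5 kcal/mol: a gap of 0.6 kcal/mol, inside that rule's margin of 2.0 kcal/mol.

With the class's median instead, 1.0 kcal/mol less 14.2 kcal/mol makes -13.2 kcal/mol, 0.3 kcal/mol away from the computed -13.5 kcal/mol, inside the class's margin of 1.2 kcal/mol; on this step the class's rule is the closer of the two.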